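How far apart do two kinds of calculation put the barrier of this step, and what should I allow for on a next step of its class?

Start from the drawing, with the groups on and next to the reacting atoms: `N#C[C:4]1=[CH:1]C[CH:5]=[CH:6]1.FC(F)(F)[CH:7]=[O:8]>>N#C[C:4]1=[CH:6][C@@H:5]2C[C@H:1]1[O:8][C@H:7]2C(F)(F)F`. The step drawn here, read from left to right, is a hetero-Diels-Alder reaction of a diene with a heterodienophile.

The diene is `N#C[C:4]1=[CH:1]C[CH:5]=[CH:6]1`, a five-membered carbon ring. Its two double bonds join C4 to C1 and C5 to C6, and a single bond joins C4 to C6, giving the chain C1, C4, C6, C5. The ends of that chain, C1 and C5, each bear one hydrogen, and the one methylene group of the ring links them. The cyano group stands on C4, an inner carbon of the diene and the neighbour of C1. Its partner inner carbon, C6, bears a hydrogen and is the neighbour of C5.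

The heterodienophile is `[O:8]=[CH:7]C(F)(F)F`. Its carbon C7 carries a hydrogen and the trifluoromethyl group, and it is double-bonded to the oxygen O8.

Two bonds form. C5-C7 joins the carbonyl carbon to the diene end beside C6, and C1-O8 joins the oxygen to the end beside the cyano-bearing C4. C7-O8 drops to a single bond, and so do C4-C1 and C5-C6. C6-C4 rises to a double bond. At the saddle point the reacting atoms form a ring of six atoms, and the transition state is exo.

In the product, `N#C[C:4]1=[CH:6][C@@H:5]2C[C@H:1]1[O:8][C@H:7]2C(F)(F)F`, the new ring holds O8 and C7, and the methylene group bridges C1 and C5 across it. C1, C5 and C7 are now stereocentres, each with one hydrogen, and the cyano group stands on a carbon of the new double bond.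

On geometries from B3LYP-D3(BJ)/def2-SVP throughout: electronic energies in the gas phase, with barriers from the separated molecules. Between B3LYP/def2-SVP and B3LYP-D3(BJ)/def2-SVP this step's barrier moves by -6.9 kcal/mol: from 17.2 kcal/mol to 10.3 kcal/mol. Of its class 638 steps are computed alike: for them that move has a median of -7.2 kcal/mol, and eight of ten lie between -8.9 kcal/mol and -6.0 kcal/mol: this step lies inside that span. In eight of ten or more of these steps the class's median, added to the barrier at B3LYP/def2-SVP, gave the barrier at B3LYP-D3(BJ)/def2-SVP to within 1.7 kcal/mol: on a next step of the class computed alike allow for that much. For this step too the sum came within the allowance: 10.0 kcal/mol, 0.3 kcal/mol from its barrier at B3LYP-D3(BJ)/def2-SVP.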